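`[H]/[N:8]=[C:5](/[C:7](N)=[CH:2]\C)[N:6](C)C`

N6-C2 has to be made and N6-C5 broken in `[H]/[N:8]=[C:5](/[C:7](N)=[CH:2]\C)[N:6](C)C>>C[CH:2]([C:7](N)=[C:5]=[NH:8])[N:6](C)C`: which other bonds change with them, and how is the barrier of this step corrected?

The steps of one class all share one pattern of changing bonds between the same elements; in this step a carbon-nitrogen bond forms, a carbon-nitrogen bond breaks, a carbon-carbon single bond becomes a double bond and a carbon-carbon double bond becomes a single bond; the members are steps that start from one molecule, taken from two public data sets and computed anew. Of a structure only the changing bonds, and which of them have an atom in common, decide on membership; 9 non-hydrogen atoms is the largest member's size.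

The reactant is one open-chain molecule with no formal charge on any atom, an amidine whose central carbon is C5. C5 has three partners: N8 through a double bond, and N6 and C7 each through a single bond. N8 bears one hydrogen. N6 is the nitrogen of a dimethylamino group. C7 bears an amino group and is joined to C2 by a double bond, which places that double bond in an enamine. C2 bears one hydrogen and one methyl group. C5 and C2 are both bonded to C7 and are not bonded to each other, so the new bond joins N6 to the atom one removed from its old partner.

In this one step N6-C5 breaks and N6-C2 forms, while C7-C2 drops to a single bond and C5-C7 rises to a double bond. At the saddle point N6, C5, C7 and C2 form a ring of four atoms, and N8 lies outside it. The product is a ketenimine: C5 now bears two double bonds, to C7 and to N8, and C2 bears N6 beside its hydrogen and methyl group.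

B3LYP-D3(BJ)/def2-SVP, gas phase, for energies, geometries and harmonic frequencies alike; in this class one molecule passes through the saddle point, and both barriers count from the minimum at the reactant end of the path. The zero-point energy is the vibrational energy left at absolute zero; the saddle point's share less the starting point's is added to the electronic barrier. The electronic barrier of this step, 65.1 kcal/mol, becomes 63.1 kcal/mol with zero-point energy: the correction amounts to -2.0 kcal/mol. Over 165 counted steps of the class: a median correction of -1.8 kcal/mol, -2.9 kcal/mol to -1.1 kcal/mol for four in five; this step's correction lies inside that range. To estimate a further step of this class, take 1.8 kcal/mol off its electronic barrier and expect to be within 1.1 kcal/mol, as for at least four in five counted steps. Here: 65.1 kcal/mol less 1.8 kcal/mol leaves 63.3 kcal/mol, against 63.1 kcal/mol computed: 0.2 kcal/mol apart, inside the margin.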